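The ring of atoms in which the bonds change is where I start, and the drawn reaction shows which atoms they are: `C/[N:4]=[N+:8](\C)[N-:2]C.FC(F)(F)[C:5]#[C:9]C(F)(F)F>>C[N:4]1[N:8](C)[N:2](C)[C:9](C(F)(F)F)=[C:5]1C(F)(F)F`. At the transition state the reacting atoms form a ring of five: N4, N8 and N2 from the nitrogen chain, C9 and C5 from the alkyne.

Take the chain compound on its own, `C/[N:4]=[N+:8](\C)[N-:2]C`. It is three nitrogens in a row, each carrying one methyl group. N4 is double-bonded to the central N8, N8 bears the formal plus charge and N2 bears the formal minus charge. The other molecule, `FC(F)(F)[C:5]#[C:9]C(F)(F)F`, is an alkyne: C5 and C9 are joined by a triple bond, and each carries one trifluoromethyl group. It has the same group at each end, so swapping its ends gives the same product as drawn.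

Now bring the ends of the chain to the alkyne. The end nitrogen N4 meets C5, and the end nitrogen N2 meets C9. Two new bonds form in this step, N4-C5 and N2-C9, and a ring closes through the chain and the alkyne. N4-N8 drops to a single bond. C5-C9 is a triple bond in the alkyne and a double bond in the product as drawn. N8-N2 is a single bond on both sides of the drawing.

The product is `C[N:4]1[C:5](C(F)(F)F)=[C:9](C(F)(F)F)[N:2](C)[N:8]1C`, and it carries no formal charges as drawn. Count the bonds at each nitrogen: N4 holds its methyl carbon, N8 and C5; N8 holds its methyl carbon, N4 and N2; N2 holds its methyl carbon, N8 and C9. Every heavy atom of both starting molecules ends up in this product, and nothing leaves. How high is the climb to that ring of five?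

Each number in a solvent rests on single points at the gas-phase geometries, in electronic energy at B3LYP-D3(BJ)/def2-SVP, and is set against the gas phase; the barrier is counted from the complex of the two partners; up to 0.5 kcal/mol counts as about the same. For this step the calculation finds a barrier of 3.6 kcal/mol in the gas phase. The methyl groups on N2, N4 and N8 and the trifluoromethyl groups on C5 and C9 stand outside the ring of reacting atoms. For acetonitrile, the conductor-like model lowers the barrier by 0.7 kcal/mol; SMD lowers it by 0.8 kcal/mol. For toluene, the conductor-like model lowers the barrier by 0.4 kcal/mol; SMD lowers it by 0.4 kcal/mol: both count as about the same as in the gas phase. Acetonitrile and toluene leave the barrier about where the other does, 0.3 kcal/mol apart, both in the conductor-like model. Charges are IAO charges. The labelled atoms are the chain nitrogens N2, N4 and N8 and the alkyne carbons C5 and C9, and the bonds that change at them are N4-C5, N2-C9, N4-N8, C5-C9 and N8-N2. At the transition state the labelled atoms bear 0.11 e less charge, signs aside, than at the reactant end of the path. Of every 100 steps computed alike whose labelled atoms bear over 0.10 e less charge, signs aside, at the transition state, acetonitrile in the conductor-like model lowers the barrier in 31, leaves it about the same in 37 and raises it in 32: this step is one of the 31 with the lower barrier; in SMD acetonitrile lowers this step's barrier.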